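`C[C:8]1=[N:7][C@H:9](C)[CH2:6]1`

The bonds to sort out are C6-C9, C6-C8, N7-C9 and C8-N7, all in this one reaction: `C[C:8]1=[N:7][C@H:9](C)[CH2:6]1>>C[C:8](/[N:7]=[CH:9]/C)=[CH2:6]`. As drawn, from left to right, this step is a four-electron ring opening of a 1-azetine.

Take the starting material, `C[C:8]1=[N:7][C@H:9](C)[CH2:6]1`, and walk round its ring. C8, N7, C9 and C6 make up a four-membered ring, and the molecule has no other ring. C8 carries a methyl group and holds the one double bond of the ring, to N7. N7 carries no hydrogen: it has that double bond to C8 and a single bond to C9. C9 carries a methyl group and one hydrogen, and its four different partners make it the one stereocentre of the molecule, drawn as a single defined hand. C6 is the ring methylene, with two hydrogens, and it links C9 back to C8.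

Now the changes. C6-C9 breaks, and this is the ring bond opposite C8-N7 as the ring is drawn. The same four atoms stay linked as a chain, running C6, C8, N7, C9. Every hydrogen stays on its carbon, and both methyl groups stay where they were. The product is `[CH2:6]=[C:8](C)/[N:7]=[CH:9]/C`, an open chain. In it C6-C8 rises to a double bond, which makes C6 a terminal methylene on C8. C8-N7 drops to a single bond, and N7-C9 rises to a double bond. That new double bond is drawn trans, with C8 and the methyl group of C9 on opposite sides, and C9 is a stereocentre no more.

B3LYP-D3(BJ)/def2-SVP for energies, geometries and harmonic frequencies alike, an ideal gas at 298.15 K and 1 atm; in this class one molecule passes through the saddle point, and barriers count from the reactant at its lowest located minimum. A Gibbs free energy of activation adds to the electronic barrier the changes in zero-point energy, thermal enthalpy and, times minus the temperature, entropy. 33.3 kcal/mol in electronic energy, 30.7 kcal/mol in free energy: a correction of -2.6 kcal/mol. The entropy term alone comes to -0.7 kcal/mol: a single molecule keeps its translation and nearly all its rotation on the way to the saddle point. 329 reactions of the class are counted: their median correction is -1.6 kcal/mol, and four of five run from -2.4 kcal/mol to -1.1 kcal/mol; here it lies under that range. A margin of 0.8 kcal/mol around the electronic barrier less 1.6 kcal/mol took in at least four in five of these reactions: keep it for a further reaction. For this reaction the median correction gives 31.7 kcal/mol, the computed barrier 30.7 kcal/mol: a gap of 1.0 kcal/mol, outside the margin.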